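`CC(=O)/[CH:6]=[N+:8](\C)[CH2-:3].C[Se][CH:4]=[CH2:9]`

Two bonds have to be made here, C6-C9 and C3-C4, and C9-C4 and C6-N8 drop to single bonds; nothing drawn breaks outright. C6 carries the acetyl group, C3 is the carbon with the formal negative charge, and N8 between them carries the positive charge and a methyl group. On the other molecule, C4 holds the methylselanyl group and C9 is the bare methylene end. As drawn, from left to right, this step is a 1,3-dipolar cycloaddition of an azomethine ylide to an alkene.

The product, `C[Se][C@@H]1C[C@@H](C(C)=O)N(C)C1`, is a five-membered ring with one nitrogen in it, carrying the acetyl and methylselanyl groups. The transition state in this calculation has the exo shape, with the acetyl carbonyl group s-cis to the reacting C6-N8 double bond.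

Anyone planning this step wants one figure for it. How high is the barrier? Which figure do I quote, and how far do the candidates spread as the kind of energy changes? What does the choice of standard state do?

What follows is electronic energy at ωB97M-V/def2-TZVP on geometries from B3LYP-D3(BJ)/def2-SVP in the gas phase wherever nothing else is named, with each barrier counted from the separated molecules. The starting figure for this saddle point is a 3.0 kcal/mol barrier in electronic energy above the separated molecules at ωB97M-V/def2-TZVP//B3LYP-D3(BJ)/def2-SVP in the gas phase.

Zero-point energy is the next thing to put in, and with it the calculation has a 4.2 kcal/mol barrier in electronic energy with zero-point energy above the separated molecules at ωB97M-V/def2-TZVP//B3LYP-D3(BJ)/def2-SVP in the gas phase. Going from electronic energy to electronic energy with zero-point energy at B3LYP-D3(BJ)/def2-SVP in the gas phase raises the barrier, counted from the separated molecules, by 1.2 kcal/mol. Enthalpy comes next, at a 3.9 kcal/mol barrier in enthalpy above the separated molecules at ωB97M-V/def2-TZVP//B3LYP-D3(BJ)/def2-SVP in the gas phase. Going from electronic energy to enthalpy at B3LYP-D3(BJ)/def2-SVP in the gas phase moves the barrier, counted from the separated molecules, by 0.9 kcal/mol, which counts as about the same.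

Free energy is the figure I plan with, and here the saddle point stands at a 16.3 kcal/mol barrier in free energy (harmonic, 1 atm) above the separated molecules at ωB97M-V/def2-TZVP//B3LYP-D3(BJ)/def2-SVP in the gas phase. Going from electronic energy to free energy (harmonic, 1 atm) at B3LYP-D3(BJ)/def2-SVP in the gas phase raises the barrier, counted from the separated molecules, by 13.3 kcal/mol.

The treatment of low modes after Grimme places the entropy of each vibration between that of a harmonic oscillator and that of a free rotor, the softer the vibration the closer to the rotor, while zero-point energy and enthalpy stay harmonic. With that treatment the step shows a 17.3 kcal/mol barrier in free energy (low modes after Grimme, 1 atm) above the separated molecules at ωB97M-V/def2-TZVP//B3LYP-D3(BJ)/def2-SVP in the gas phase. Going from electronic energy to free energy (low modes after Grimme, 1 atm) at B3LYP-D3(BJ)/def2-SVP in the gas phase raises the barrier, counted from the separated molecules, by 14.3 kcal/mol.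

The last setting is the standard state. Changing it in the harmonic treatment leaves the step with a 14.4 kcal/mol barrier in free energy (harmonic, 1 M) above the separated molecules at ωB97M-V/def2-TZVP//B3LYP-D3(BJ)/def2-SVP in the gas phase. The same change with the low modes handled after Grimme brings a 15.4 kcal/mol barrier in free energy (low modes after Grimme, 1 M) above the separated molecules at ωB97M-V/def2-TZVP//B3LYP-D3(BJ)/def2-SVP in the gas phase.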